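`CO[c:8]1[cH:1][cH:4][cH:5]c(=O)[o:6]1.FC(F)(F)[C:9]#[CH:3]>>CO[C@:8]12[CH:1]=[CH:4][C@H:5](C(=O)[O:6]1)[C:9](C(F)(F)F)=[CH:3]2`

`CO[c:8]1[cH:1][cH:4][cH:5]c(=O)[o:6]1.CO[C:9]#[CH:3]>>CO[C@@:8]12[CH:1]=[CH:4][C@@H:5](C(=O)[O:6]1)[C:9](OC)=[CH:3]2`

Taken from left to right as drawn, each of the two reactions is a Diels-Alder reaction of a 2-pyrone with an alkyne.

The single change between the two reactions stands on C9: the trifluoromethyl member has a trifluoromethyl group on that atom, the methoxy member a methoxy group. On the left-hand side of each reaction stand two molecules. One is the same pyrone in both members, a six-membered ring of O6, C8, C1, C4, C5 and a carbonyl carbon, with a methoxy group of its own on C8. The other is a terminal alkyne, with C3 carrying hydrogen and C9 carrying the varied group. On the right-hand side of each reaction stands one bicyclic molecule. C8 and C5 are its bridgeheads, and three bridges of two atoms each link them: C1 and C4, O6 and the carbonyl carbon, C3 and C9. For both members, the right-hand side has two bonds that the left-hand side has not, C5-C9 and C8-C3. No bond between labelled atoms is gone as drawn. C9-C3 drops from a triple to a double bond, C1-C8 and C5-C4 each drop to a single bond, and C4-C1 rises to a double bond. The varied group sits directly on C9 on both sides, and C9 is an atom whose bonds change. On the right-hand side C9 is bonded to C5 and C3, and C3 is bonded to C8.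

Only the level changes; the reaction energies stay electronic and in the gas phase; two reaction energies within 1.0 kcal/mol of each other are too close to call; otherwise the more negative one is named as the lower; the four numbers rest on the structures optimised at B3LYP-D3(BJ)/def2-SVP; one definition serves both members: right-hand side less left-hand side, taken between the separate, relaxed molecules of the two sides.

For the reaction energy at B3LYP-D3(BJ)/def2-SVP the calculation returns -38.1 kcal/mol for the trifluoromethyl member and -41.6 kcal/mol for the methoxy member: the methoxy member is lower in reaction energy by 3.5 kcal/mol.

At ωB97M-V/def2-TZVP, -41.6 kcal/mol is computed as the reaction energy of the trifluoromethyl member, -46.1 kcal/mol as that of the methoxy member, so that the methoxy member lies 4.5 kcal/mol lower.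

The methoxy member's reaction energy less the trifluoromethyl member's equals the energy of an exchange on paper, in which the methoxy member's reaction runs forwards and the trifluoromethyl member's backwards.

On going from B3LYP-D3(BJ)/def2-SVP to ωB97M-V/def2-TZVP the reaction energy of the trifluoromethyl member shifts by -3.5 kcal/mol, the one of the methoxy member by -4.5 kcal/mol; the difference reads -3.5 kcal/mol at B3LYP-D3(BJ)/def2-SVP and -4.5 kcal/mol at ωB97M-V/def2-TZVP and so changes by 1.0 kcal/mol.

From 320 reactions of this class 550 pairs were formed and counted: a reaction energy shifts by 2.0 kcal/mol in the median, a difference by 0.4 kcal/mol (sizes only); eight in ten differences change by 0.9 kcal/mol at most; for the 430 pairs that can be ranked at B3LYP-D3(BJ)/def2-SVP, the ranking at ωB97M-V/def2-TZVP is the same in 405, reversed in none and too close to call in 25; this pair was itself counted for the class.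

For a pair of the class that was not counted, the difference at B3LYP-D3(BJ)/def2-SVP is kept as the estimate at ωB97M-V/def2-TZVP, with 0.9 kcal/mol either way covering eight cases out of ten; in 405 of the 430 ranked pairs the lower member stays the same; a difference changes by 0.4 kcal/mol in the median, a reaction energy on its own shifts by 2.0 kcal/mol: at least twice as much; the 0.9 kcal/mol reflects how the differences scatter, not how accurate either level is.

In this pair the difference changes by 1.0 kcal/mol, outside the rule's 0.9 kcal/mol; the methoxy member stays the lower member, at B3LYP-D3(BJ)/def2-SVP and at ωB97M-V/def2-TZVP.

How often such an estimate holds was counted on some computed cases of the class; for further cases it may hold less often.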